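What does this step do to its two molecules, and how high is its barrier? Take the reaction as drawn, `CO[C:1](=[CH2:4])[C:3](OC)=[CH2:6].CC[CH:8]=[S:9]>>CC[C@H:8]1[CH2:4][C:1](OC)=[C:3](OC)[CH2:6][S:9]1`. The diene `[CH2:4]=[C:1](OC)[C:3](=[CH2:6])OC` carries a methoxy group on each of its inner carbons, C1 and C3, and its two ends, C4 and C6, are unsubstituted methylene carbons. The other molecule, `CC[CH:8]=[S:9]`, has a carbon-sulfur double bond, C8-S9; C8 bears an ethyl group and one hydrogen, and S9 bears nothing else. As drawn, from left to right, this step is a hetero-Diels-Alder reaction of a diene with a thiocarbonyl compound. Two bonds form: C4-C8 joins one methylene end of the diene to the thiocarbonyl carbon, and C6-S9 joins the other methylene end to sulfur. C8-S9 drops to a single bond. C4-C1 and C3-C6 each drop to a single bond, and C1-C3 rises to a double bond. The new ring in `CC[C@H:8]1[CH2:4][C:1](OC)=[C:3](OC)[CH2:6][S:9]1` has six atoms, one of them sulfur, and C8 is now a stereocentre bonded to C4, S9, the ethyl group and its hydrogen. Counted from the separated molecules: electronic energies, gas phase, geometries from B3LYP-D3(BJ)/def2-SVP throughout. The path computed for this step runs through the exo saddle point, though the endo one is lower in energy. 7.7 kcal/mol at B3LYP-D3(BJ)/def2-SVP, 10.0 kcal/mol at B3LYP-D3(BJ)/def2-TZVP: this step's barrier moves by +2.3 kcal/mol between the two. The median move among 148 steps of its class computed alike is +3.6 kcal/mol; eight of ten of those steps lie between +2.6 kcal/mol and +4.5 kcal/mol: this step lies under the lower end of that span. A next step of this class computed alike: its barrier at B3LYP-D3(BJ)/def2-SVP plus the class's median, give or take 1.0 kcal/mol, is what to expect at B3LYP-D3(BJ)/def2-TZVP: it held in eight of ten or more of these steps. This step's own barriers, 7.7 kcal/mol at B3LYP-D3(BJ)/def2-SVP and 10.0 kcal/mol at B3LYP-D3(BJ)/def2-TZVP, differ by 2.3 kcal/mol; the class's median added gives a sum of 11.3 kcal/mol, 1.3 kcal/mol away: outside the allowance. None of the 148 steps counted is this step.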